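Which bonds change in the step `CC(=O)[CH:9]=[N+:4]=[N-:2].C/[CH:3]=[CH:7]/C=O>>CC(=O)[C@@H:9]1[N:4]=[N:2][C@H:3](C)[C@H:7]1C=O`, and how high is its barrier? The step drawn here, read from left to right, is a 1,3-dipolar cycloaddition of a diazo compound to an alkene.

Two bonds have to form, C9-C7 and N2-C3, and no bond breaks outright. C9-N4 drops to a single bond, and C7-C3 drops to a single bond. N4-N2 is drawn as a double bond on both sides of the arrow.

The molecule on the left, `CC(=O)[CH:9]=[N+:4]=[N-:2]`, is the diazo compound. Its carbon C9 carries one hydrogen and an acetyl group and is joined by a double bond to N4, which bears the formal positive charge. The terminal nitrogen N2 bears the formal negative charge and has no other neighbour. The molecule on the right, `C/[CH:3]=[CH:7]/C=O`, is the alkene, an aldehyde with a trans double bond between C7 and C3. C3 carries a methyl group and one hydrogen; C7 carries the formyl group and one hydrogen. The two ends of the diazo compound thus meet the two alkene carbons: C9 meets C7, the carbon with the formyl group, and N2 meets C3, the carbon with the methyl group. The carbon-oxygen double bonds of the acetyl and formyl groups stand outside the change.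

The product, `CC(=O)[C@@H:9]1[N:4]=[N:2][C@H:3](C)[C@H:7]1C=O`, is a neutral ring of five atoms, closed by the two new bonds, with a double bond between its two nitrogens. C9 bears the acetyl group, C7 the formyl group and C3 the methyl group, each beside one hydrogen, and all three carbons are drawn as stereocentres.

Electronic energies in the gas phase, barriers from the separated molecules; both levels on geometries from B3LYP-D3(BJ)/def2-SVP. Between B3LYP-D3(BJ)/def2-SVP and B3LYP-D3(BJ)/def2-TZVP this step's barrier moves by +4.3 kcal/mol: from 13.6 kcal/mol to 17.9 kcal/mol. Its class, 633 steps computed alike, has a median of +2.9 kcal/mol for that change, with eight of ten from +2.1 kcal/mol to +4.3 kcal/mol: this step lies at the upper edge of that span. In eight of ten or more of these steps the class's median, added to the barrier at B3LYP-D3(BJ)/def2-SVP, gave the barrier at B3LYP-D3(BJ)/def2-TZVP to within 1.4 kcal/mol: on a next step of the class computed alike allow for that much. For this step the sum is 16.5 kcal/mol and the barrier at B3LYP-D3(BJ)/def2-TZVP 17.9 kcal/mol: 1.4 kcal/mol apart, within the allowance.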